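Notes to self on the methoxy shift in `[H]/N=[C:8]1/C=N[C:2](C)([O:1]C)[O:3]1`, which gives `[H]/N=C(/C=N\C(C)=O)OC`. The forecaster could see the two drawn structures, the list of bonds that change, and the method that was going to be used. It could see no energy, no length and no bond order.

What the drawing says. The reactant is a five-membered ring. C2 carries a methyl group, the methoxy oxygen O1, the ring oxygen O3 and the ring nitrogen. C8 carries the exocyclic imine and is bonded to O3. In the product the ring is open. C8-O1 forms. C8-O3 breaks. C2-O1 breaks. C2-O3 rises to a double bond. The labelled version for later: `[H]/N=[C:8]1/C=N[C:2](C)([O:1]C)[O:3]1>>[H]/N=[C:8](/C=N\[C:2](C)=[O:3])[O:1]C`. The reacting atoms O1, C2, O3 and C8 form a ring of four atoms at the transition state.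

The forecast. The forecaster reasoned that a migration through such a small cyclic arrangement should cost much beyond an ordinary ring opening or proton transfer. It thought that C2 could turn into a carbonyl carbon with ease while O1 leaves. It reasoned that C8 could accept the incoming oxygen while the imine nitrogen takes up charge, so the cost should be softened. The forecaster concluded that the barrier would be high without being extreme. On geometry, the forecaster argued that the enforced four-centre arrangement would keep both bonds at C8 partly developed, and that the breaking bond should be the shorter of the pair. The forecaster judged that the saddle point would lie in the middle of the path.

Now the calculation, geometry at the start. The saddle point is a proper one, with a single imaginary frequency of 530i cm-1. For the new bond the optimised structure has C8-O1 at 1.93 Å at the transition state, against C8-O1 at 1.35 Å at the product end of the path. The blind forecast of 2.00 Å for C8-O1 at the transition state came out 0.07 Å too long, which counts as a hit. The ring bond at the same carbon starts with C8-O3 at 1.36 Å at the reactant end of the path and stands with C8-O3 at 2.02 Å at the transition state. On that distance, the forecast of 1.85 Å for C8-O3 came out 0.17 Å too short. For the pair side by side, C8-O3 at the transition state, 2.02 Å, is longer than C8-O1, 1.93 Å. The blind forecast that the breaking bond would be the shorter of the pair does not hold. The third bond goes from C2-O1 at 1.38 Å at the reactant end of the path to C2-O1 at 1.73 Å at the transition state.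

How far has each bond come? A convention to fix beforehand: the charges are IAO charges and the bond orders are of Wiberg's kind, in the IAO basis, at B3LYP-D3(BJ)/def2-SVP. Bond by bond, C8-O1 stands at 35% of its change in bond order at the transition state, and C8-O3 stands at 70% of its change in bond order. For the methoxy bond at the old carbon, C2-O1 stands at 48% of its change in bond order. The carbonyl in the making shows a bond order of 1.36 for C2-O3. Over the set, the three forming and breaking bonds have made 51% of their change in bond order on average. Where the saddle point lies on the path: the blind forecast that the transition state would be central holds: the transition state is central. In addition, along the path the bonds change in one stage, with a synchronicity of 0.81 at the transition state.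

Charges, for the leaving ring oxygen only: the calculation has -0.38 e on O3 at the reactant end of the path and -0.51 e on O3 at the transition state.

Energies. The bookkeeping: barriers are counted from the minimum at the reactant end of the path; unless something else is named they are given in electronic energy, in the gas phase, at ωB97M-V/def2-TZVP//B3LYP-D3(BJ)/def2-SVP. Between the ends of the path the computed result is a reaction energy of 5.1 kcal/mol in electronic energy between the minima at the two ends of the path at ωB97M-V/def2-TZVP//B3LYP-D3(BJ)/def2-SVP in the gas phase. For the spread across methods I keep two side values, a 66.5 kcal/mol barrier in electronic energy above the minimum at the reactant end of the path at B3LYP-D3(BJ)/def2-SVP in the gas phase and a 73.7 kcal/mol barrier in electronic energy above the minimum at the reactant end of the path at M06-2X/def2-TZVP//B3LYP-D3(BJ)/def2-SVP in the gas phase. The reference value is a 69.9 kcal/mol barrier in electronic energy above the minimum at the reactant end of the path at ωB97M-V/def2-TZVP//B3LYP-D3(BJ)/def2-SVP in the gas phase. The blind forecast of 38.0 kcal/mol for the barrier in electronic energy above the minimum at the reactant end of the path at ωB97M-V/def2-TZVP//B3LYP-D3(BJ)/def2-SVP in the gas phase came out 31.9 kcal/mol too low.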